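Start with the two molecules as drawn. In `CN(C)C(=O)[CH:2]=[N+:5]=[N-:8]` the carbon C2 carries one hydrogen and the dimethylamide group. It is double-bonded to N5, which bears a formal positive charge and is bonded to the terminal nitrogen N8, which bears a formal negative charge. In `C[C:1]1=[CH:9]C1` a three-membered ring holds a double bond between C1 and C9. C1 carries a methyl group, C9 carries a hydrogen, and the third ring atom is a methylene.

What can these two molecules do with each other? The ends C2 and N8 can add across C1-C9, closing a ring of five atoms fused to the three-membered ring. C1-C9 drops to a single bond, and C2-N5 drops to a single bond. Two orientations are open. Paths 2 and 1 form C2-C1 and N8-C9, and paths 4 and 3 form C2-C9 and N8-C1. Path 2 leads to `CN(C)C(=O)[C@H]1N=N[C@@H]2C[C@]12C` and path 1 to `CN(C)C(=O)[C@@H]1N=N[C@@H]2C[C@@]21C`; path 4 leads to `CN(C)C(=O)[C@@H]1N=N[C@]2(C)C[C@H]12` and path 3 to `CN(C)C(=O)[C@@H]1N=N[C@@]2(C)C[C@@H]12`. The two paths of each pair make the same bonds and end in different stereoisomers.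

Which of the four should have the lowest barrier? The forecaster reasoned that C2 would be the nucleophilic end of the dipole and N8 the electrophilic end. It reasoned that the methyl group would shield C1 and push electron density onto it, and that C9 would be the open, electrophilic site, though this polarity is probably mistaken, as a methyl group usually makes the far carbon, here C9, the more electron-rich one. The forecaster expected that the best pairing would be C2 with C9 and N8 with C1. It argued that paths 2 and 1 would bring C2 onto the methyl-bearing C1, and that both would sit well above paths 4 and 3. The forecaster judged that the dimethylamide group would cost energy over the methylene bridge, and that paths 4 and 1 would place it there. The forecaster expected that path 3 would come lowest, then path 4, then path 2 and then path 1.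

Barriers are counted from the separated molecules; unless something else is named they are given in electronic energy, in the gas phase, at ωB97M-V/def2-TZVP//B3LYP-D3(BJ)/def2-SVP. On the sequence of the four barriers, the blind forecast that the barriers would rise in the order path 3, path 4, path 2 and path 1 stays open: the calculation does not settle it: in rising order of the barrier in electronic energy above the separated molecules at ωB97M-V/def2-TZVP//B3LYP-D3(BJ)/def2-SVP in the gas phase: path 2, 15.6 kcal/mol, and path 1, 15.8 kcal/mol, and path 4, 16.0 kcal/mol, and path 3, 16.3 kcal/mol, about the same.

What do the saddle points look like? Each path has one, with the reacting atoms in a ring of five atoms and the amide carbonyl group s-trans to the C2-N5 double bond. For the pair that joins C2 to C1, the optimised structures have lengths of 2.27 Å for C2-C1 and 2.36 Å for N8-C9 at the transition state of path 2, and lengths of 2.32 Å for C2-C1 and 2.28 Å for N8-C9 at the transition state of path 1. For the pair that joins C2 to C9, they have lengths of 2.28 Å for C2-C9 and 2.34 Å for N8-C1 at the transition state of path 4, and lengths of 2.27 Å for C2-C9 and 2.35 Å for N8-C1 at the transition state of path 3.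

How far have these bonds come? The bond orders are of Wiberg's kind, in the IAO basis, at B3LYP-D3(BJ)/def2-SVP. On average the two forming bonds stand at 27% of their change in bond order at the transition state of path 2, and on average the two forming bonds stand at 27% of their change in bond order at the transition state of path 1. On average the two forming bonds stand at 26% of their change in bond order at the transition state of path 4, and on average the two forming bonds stand at 26% of their change in bond order at the transition state of path 3. The transition state is early in all four paths.

How evenly are the two new bonds made on each path? In rising order of the synchronicity at the transition state: path 3, 0.90, and path 4, 0.90, and path 2, 0.91, about the same; path 1, 0.97. At the transition state of path 1, C2-C1 and N8-C9 are about equally far along.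

Now the barriers again, pair by pair. Side by side, the barrier in electronic energy above the separated molecules at ωB97M-V/def2-TZVP//B3LYP-D3(BJ)/def2-SVP in the gas phase of path 1 and that of path 2 lie 0.2 kcal/mol apart, which counts as about the same. Path 2 and path 1 lie too close to name a winner. Across the orientations, the barrier in electronic energy above the separated molecules at ωB97M-V/def2-TZVP//B3LYP-D3(BJ)/def2-SVP in the gas phase of path 4 and that of path 2 lie 0.4 kcal/mol apart, which counts as about the same. The four saddle points span a range of 0.7 kcal/mol between the lowest and the highest value of the barrier in electronic energy above the separated molecules at ωB97M-V/def2-TZVP//B3LYP-D3(BJ)/def2-SVP in the gas phase in the series.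

The products come next. In rising order of the reaction energy in electronic energy between the separate, relaxed molecules of the two sides at ωB97M-V/def2-TZVP//B3LYP-D3(BJ)/def2-SVP in the gas phase: path 3, -59.7 kcal/mol; path 4, -58.0 kcal/mol, and path 1, -57.3 kcal/mol, about the same; path 2, -55.6 kcal/mol.

The geometry optimisations carry energies of their own. From them the calculation has a 9.9 kcal/mol barrier in electronic energy above the separated molecules at B3LYP-D3(BJ)/def2-SVP in the gas phase on path 1 and a 10.7 kcal/mol barrier in electronic energy above the separated molecules at B3LYP-D3(BJ)/def2-SVP in the gas phase on path 2. The other orientation comes to a 10.9 kcal/mol barrier in electronic energy above the separated molecules at B3LYP-D3(BJ)/def2-SVP in the gas phase on path 4 and an 11.2 kcal/mol barrier in electronic energy above the separated molecules at B3LYP-D3(BJ)/def2-SVP in the gas phase on path 3.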